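Which bonds change in this step, and how high is its barrier?

The bonds to be made and broken stand in `Brc1ccc([N+:2]([BH3-:7])=[CH2:5])cc1>>Brc1ccc([N:2]([BH2:7])[CH3:5])cc1`. H7-C5 forms. B7-H7 breaks. The step drawn here, read from left to right, is a hydride shift from boron to carbon in the Lewis adduct of a borane and an imine. The step starts from the Lewis adduct of the borane and the imine, and the B-N bond stays; the saddle point and the path are computed here for that adduct alone, in the gas phase.

In the reactant, N2 bears a formal positive charge and has three partners: B7, a ring carbon and C5, the last joined to it by a double bond. C5 is a methylene end with two hydrogens. B7 carries three hydrogens, H7 among them, and a formal negative charge. The six-membered ring holds a bromine atom on the carbon opposite N2. H7 passes from B7 to C5, and C5-N2 drops to a single bond. In the product, C5 is a methyl carbon with three hydrogens, the former H7 among them. B7 carries two hydrogens. N2 has three single bonds, to B7, C5 and the ring carbon, and both N2 and B7 are drawn without a formal charge.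

Every barrier here is an electronic energy at B3LYP-D3(BJ)/def2-SVP; every barrier is taken from the reactant at its lowest located minimum; the geometries are those optimised in the gas phase, and a solvent model enters by single-point energies on them. From the gas phase to a conductor-like polarizable continuum model of acetonitrile this step's barrier goes from 26.4 kcal/mol to 29.4 kcal/mol: the change of medium shifts the barrier by +3.0 kcal/mol. Looking at all 108 counted steps of this class, the shifts centre on a median of +2.7 kcal/mol, with eight of ten inside +1.9 kcal/mol to +3.3 kcal/mol; this step is one of the counted; it lies within that span. When a further step of the class is taken up, its barrier in the gas phase plus 2.7 kcal/mol stands for the one in the conductor-like model of acetonitrile; the margin on that is 0.8 kcal/mol (so far does the span reach from its median); that margin is on the change of medium alone. With this step's own numbers the rule reads 26.4 kcal/mol plus 2.7 kcal/mol, or 29.1 kcal/mol, while the conductor-like model of acetonitrile gives 29.4 kcal/mol, a distance of 0.3 kcal/mol, inside the margin; had nothing been added, 3.0 kcal/mol would lie between the two.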